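`C=[C:9](C)[NH:5]/[C:1](C)=[N:6]/C`

Question: how high is the barrier, how long are the two changing bonds to C9 at the saddle point, and where does the saddle point lie, when the isopropenyl group of `C=[C:9](C)[NH:5]/[C:1](C)=[N:6]/C` changes nitrogen to give `[H]/[N:5]=[C:1](\C)[N:6](C)[C:9](=C)C`?

The forecaster could see the two drawn structures, the list of bonds that change, the level of theory and the medium. It could see nothing of the calculation itself, neither an energy nor a distance. What the drawings show is this. In the reactant C9 is bonded to N5, which also bears a hydrogen, and C1 is double-bonded to N6, which bears a methyl group. In the product C9 is bonded to N6, and the double bond lies between C1 and N5. Between the two pictures N6-C9 forms and C9-N5 breaks, while C1-N5 rises to a double bond and N6-C1 drops to a single bond. The reacting atoms N5, C1, N6 and C9 make a ring of four atoms.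

The forecaster reasoned that a shift through a ring of four atoms would be costly. It thought that C9 would have to hold partial bonds to both nitrogens at once. It argued that the amidine frame would have to twist for the lone pair of N6 to reach C9. The forecaster thought that the only help would come from the alkenyl double bond at C9 and from the methyl groups. From this it expected a high barrier. The forecaster judged that reactant and product are compounds of the same kind, so that the reaction should be close to thermoneutral. It inferred that the two partial bonds should be about equally stretched and the transition state central. It guessed that the breaking bond would be the slightly shorter of the two, since it thought that the reactant side would keep more conjugation.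

Now the calculation, geometry before energy. The saddle point has N6-C9 at 1.75 Å and C9-N5 at 1.76 Å at the transition state. For what comes next, the bond orders are of Wiberg's kind, in the IAO basis and the charges are IAO charges, at B3LYP-D3(BJ)/def2-SVP on the data set's geometries. The two bonds to C9 show a bond order of 0.59 for N6-C9 at the transition state and a bond order of 0.59 for C9-N5. Within the amidine frame the calculation gives a bond order of 1.41 for C1-N5 and a bond order of 1.46 for N6-C1. On how far the bonds have come: on average the two forming and breaking bonds stand at 52% of their change in bond order.

For the energies, energies are given in electronic energy at B3LYP-D3/TZVP in the gas phase, unless something else is named, and a barrier is counted from the reactant as the data set optimised it on its own. The energies are the RGD1 data set's own, at B3LYP-D3/TZVP; the set assigned the saddle point to this reaction with a trained classifier and reports no path followed from it at a DFT level; bond orders and charges are ours, at B3LYP-D3(BJ)/def2-SVP on the data set's geometries. The calculation gives a 56.5 kcal/mol barrier in electronic energy at B3LYP-D3/TZVP in the gas phase (above the reactant as the data set optimised it on its own). Between the two sides it gives a reaction energy of 2.5 kcal/mol in electronic energy at B3LYP-D3/TZVP in the gas phase (between the molecules of the two sides, each as the data set optimised it on its own). For the back reaction it gives a reverse barrier of 54.0 kcal/mol in electronic energy at B3LYP-D3/TZVP in the gas phase (above the product as the data set optimised it on its own).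

The verdicts come guess by guess. On the barrier: the blind forecast of 40.0 kcal/mol for the barrier in electronic energy at B3LYP-D3/TZVP in the gas phase (above the reactant as the data set optimised it on its own) came out 16.5 kcal/mol too low. On the forming bond: the blind forecast of 2.00 Å for N6-C9 at the transition state came out 0.25 Å too long. On the breaking bond: the forecast of 1.95 Å for C9-N5 came out 0.19 Å too long. On the position of the saddle point: the blind forecast that the transition state would be central holds: the saddle point is central.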